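Two bicyclic molecules stand side by side: the trifluoromethyl member `C[C:9]1=[C:1](C(F)(F)F)[C@H:7]2[O:5][C:2](=O)[C@:8]1(Cl)[CH:10]=[CH:3]2` and the phenyl member `C[C:9]1=[C:1](c2ccccc2)[C@H:7]2[O:5][C:2](=O)[C@:8]1(Cl)[CH:10]=[CH:3]2`. Each is a six-membered carbon ring spanned by a two-atom bridge. The bridge consists of C2, which carries a carbonyl oxygen, and O5; it joins C8 to C7. C8 bears the chlorine, C9 the methyl group and C1 the group that varies. The ring also holds the double bonds C9-C1 and C10-C3.

The step of the trifluoromethyl member is drawn as `C[C:9]1=[C:1](C(F)(F)F)[C@H:7]2[O:5][C:2](=O)[C@:8]1(Cl)[CH:10]=[CH:3]2>>O=[C:2]=[O:5].C[c:9]1[c:8](Cl)[cH:10][cH:3][cH:7][c:1]1C(F)(F)F`. In both members, C8-C2 breaks and C7-O5 breaks. The bridge leaves as carbon dioxide, and a benzene ring remains.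

The varied group therefore sits next to a reacting atom: C1 is bonded directly to C7, which loses its bond to O5. C1 reaches C8, the other atom that loses a bond, through C9. Three questions are open. What does exchanging the group do to the barrier? How far has each breaking bond come at the transition state? How evenly do the two bonds change?

Energies settle the question of the barrier, and for these the level is ωB97M-V/def2-TZVP//B3LYP-D3(BJ)/def2-SVP in the gas phase and the energies are given in electronic energy, unless something else is named; a barrier is counted from the reactant at its lowest located minimum. On that basis, going from the phenyl member to the trifluoromethyl member lowers the barrier in electronic energy above the reactant at its lowest located minimum at ωB97M-V/def2-TZVP//B3LYP-D3(BJ)/def2-SVP in the gas phase by 1.1 kcal/mol, from 19.5 kcal/mol to 18.4 kcal/mol.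

Next come the two transition states and the bonds one at a time: C7-O5, the bond beside the varied group, and then C8-C2, the bond on the far side of C9. Here by bond order is meant the Wiberg bond order in the IAO basis, at B3LYP-D3(BJ)/def2-SVP. For these bonds and their mean, the two members are about the same in the mean share of their change in bond order that the two breaking bonds have made, the share of its change in bond order that C8-C2 has made and the share of its change in bond order that C7-O5 has made, all at the transition state. Within the phenyl member, at the transition state of the phenyl member, C7-O5 is further along than C8-C2.

How evenly do the two bonds change in each member? The synchronicity at the transition state of the phenyl member, 0.79, is smaller than that at the transition state of the trifluoromethyl member, 0.86.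

Where does the step end? Each member arrives at carbon dioxide and a benzene ring carrying the chlorine, the methyl group and the varied group on neighbouring carbons. For these two ends, the reaction energy in electronic energy between the separate, relaxed molecules of the two sides at ωB97M-V/def2-TZVP//B3LYP-D3(BJ)/def2-SVP in the gas phase for the phenyl member, -44.2 kcal/mol, is higher than that for the trifluoromethyl member, -46.7 kcal/mol.

A second pair of barriers comes from the method used for the geometries: the barrier in electronic energy above the reactant at its lowest located minimum at B3LYP-D3(BJ)/def2-SVP in the gas phase for the trifluoromethyl member, 14.0 kcal/mol, is lower than that for the phenyl member, 15.2 kcal/mol.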